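`C[C:4](=[O:8])[CH:6]=[C:5]=[O:9].Brc1ccc([C:10]#[CH:2])cc1`

Which bonds have to be made, and which broken, between the labelled atoms O8, C2, C5, C10, C4 and C6 of `C[C:4](=[O:8])[CH:6]=[C:5]=[O:9].Brc1ccc([C:10]#[CH:2])cc1>>C[c:4]1[o:8][cH:2][c:10](-c2ccc(Br)cc2)[c:5](=[O:9])[cH:6]1`? The step drawn here, read from left to right, is a [4+2] cycloaddition of an alpha-oxoketene with an alkyne to a 4H-pyran-4-one.

Two bonds form: O8-C2 and C5-C10. No bond breaks outright, and no atom leaves either molecule. Every other change drawn in this step is a change of bond order.

What does the oxoketene bring? In `C[C:4](=[O:8])[CH:6]=[C:5]=[O:9]` a methyl group stands on C4, and C4 carries O8 as a ketone oxygen. C4 is joined by a single bond to C6, which bears one hydrogen. C6 is double-bonded to C5, and C5 is double-bonded to O9, so C5 is the ketene carbon and bears no hydrogen. The atoms O8, C4, C6 and C5 make a chain of four, and its two ends, O8 and C5, are the atoms that take up new partners.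

What does the alkyne bring? In `Brc1ccc([C:10]#[CH:2])cc1` the triple bond joins C2 and C10. C2 is the terminal carbon and bears a hydrogen. C10 bears a benzene ring with a bromine para to the alkyne.

How do the drawn bonds of the chain change? O8-C4 drops to a single bond, C4-C6 rises to a double bond, and C6-C5 drops to a single bond. C2-C10, a triple bond in the alkyne, is drawn as a double bond in the product.

What is new in `C[c:4]1[o:8][cH:2][c:10](-c2ccc(Br)cc2)[c:5](=[O:9])[cH:6]1`? A six-membered ring runs through O8, C2, C10, C5, C6 and C4, with O8 as its ring oxygen. C10 now holds the bromophenyl group and C5 as neighbours, and C5 bears O9 as the ring's carbonyl oxygen.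

Counted from the separated molecules: electronic energies, gas phase, geometries from B3LYP-D3(BJ)/def2-SVP throughout. -1.5 kcal/mol: by so much this step's barrier moves from M06-2X/def2-TZVP, 26.5 kcal/mol, to ωB97M-V/def2-TZVP, 25.0 kcal/mol. Eight of ten of the 47 steps of its class computed alike show a move between -1.6 kcal/mol and -0.2 kcal/mol, with a median of -0.8 kcal/mol: this step lies inside that span. Add the class's median to a barrier at M06-2X/def2-TZVP: in eight of ten or more of these steps the sum lay within 0.8 kcal/mol of the barrier at ωB97M-V/def2-TZVP; on a next step of the class allow for as much. Held against this step: the sum, 25.7 kcal/mol, lies 0.7 kcal/mol from the barrier at ωB97M-V/def2-TZVP, 25.0 kcal/mol: inside the allowance.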